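`C1CC1[C:9]#[N+:2][O-:7].O=C[C:5](Cl)=[CH2:3]`

How far along its path does the saddle point of this step lie, how does that position go with the reaction energy, and does the step go with its class?

The ring of atoms in which the bonds change is the ring of five reacting atoms at the saddle point, C9, N2, O7, C3 and C5, with the formyl group's carbonyl s-cis to the reacting C5-C3 double bond, and the step that closes the ring is `C1CC1[C:9]#[N+:2][O-:7].O=C[C:5](Cl)=[CH2:3]>>O=C[C@@:5]1(Cl)[C:9](C2CC2)=[N:2][O:7][CH2:3]1`. The step drawn here, read from left to right, is a 1,3-dipolar cycloaddition of a nitrile oxide to an alkene.

The nitrile oxide is `C1CC1[C:9]#[N+:2][O-:7]`. Its carbon C9 carries a triple bond to N2, which bears the formal positive charge, and N2 is singly bonded to O7, which bears the formal negative charge. C9 also carries a cyclopropyl group, and that three-membered ring appears unchanged on both sides of the reaction.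

The alkene is `O=C[C:5](Cl)=[CH2:3]`. Its double bond is C5-C3. C3 is a bare methylene end with two hydrogens and no substituent. C5 carries a chlorine atom and a formyl group, so both substituents of the alkene sit on the same carbon.

The product is `O=C[C@@:5]1(Cl)[C:9](C2CC2)=[N:2][O:7][CH2:3]1`. Walking round its new ring, C5 is joined to C9, C9 to N2, N2 to O7, O7 to C3, and C3 back to C5. This is a five-membered ring in which oxygen and nitrogen are neighbours, and it carries no formal charge.

Two bonds form. C9-C5 is a new bond between the carbon of the nitrile oxide and the substituted carbon of the alkene. O7-C3 is a new bond between the oxygen and the methylene end. C9-N2 drops to a double bond, with the cyclopropyl group still on C9. C5-C3 drops to a single bond. O7-N2 is drawn as a single bond on both sides, and no drawn bond breaks. C5 ends as a stereocentre of the ring, drawn as one enantiomer, bearing the chlorine atom, the formyl group, C9 and C3.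

Energies are electronic, at B3LYP-D3(BJ)/def2-SVP in the gas phase, counted from the complex of the two partners; how far a bond has come means the share made of its change in Wiberg bond order between the path's two ends. The step has a barrier of 13.9 kcal/mol and a reaction energy of -32.8 kcal/mol. The saddle point in numbers: C9-C5 2.26 Å (bond order 0.25) and O7-C3 2.08 Å (bond order 0.34). On the mean the two forming bonds have come 30% of their way at the saddle point; the 1,461 steps of its class computed alike show a median of 26%, eight of ten between 21% and 31%: this step lies at the upper edge of that span, within a point of its end. Halved at the median of their reaction energies, -34.6 kcal/mol, these steps show a median of 24% at the saddle points of the more downhill half and of 29% in the other half: in this class the bonds have come less far at the saddle points of the more downhill steps; this step is of the less downhill half. Three classes computed alike, in the order of their median reaction energies, each with that median and with the median of how far the bonds have come at its saddle points: this step's class, 1,461 steps: -34.6 kcal/mol, 26%; a transfer of two hydrogens from an amine borane to an imine, 36 steps: -19.1 kcal/mol, 38%; a retro-hetero-Diels-Alder loss of carbon dioxide from a 3,6-dihydro-2-pyranone to a diene, 409 steps: -0.4 kcal/mol, 53%. Within 5 points of the median of this step's class: there lie eight of ten or more of its steps, and so much a next step of the class has to allow for; less far the more downhill that next step is. On the same geometries the more reliable ωB97M-V/def2-TZVP puts this step's reaction energy about 6 kcal/mol lower than B3LYP-D3(BJ)/def2-SVP does, which would make it about -39 kcal/mol. At ωB97M-V/def2-TZVP the median reaction energy for this step's class would be about -45 kcal/mol in place of -34.6 kcal/mol.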